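`c1cc2[c:5]([C:8](=[O:7])[O-:3])[n:9][o:2][c:4]2cc1C1CC1`

Notes to self on this step. Two bonds have to break, C8-C5 and N9-O2. The drawing has nothing to make between atoms that start apart.

The step as drawn, left to right: `c1cc2[c:5]([C:8](=[O:7])[O-:3])[n:9][o:2][c:4]2cc1C1CC1>>[O:7]=[C:8]=[O:3].c1cc([C:5]#[N:9])[c:4]([O-:2])cc1C1CC1`.

Reading the left side: a five-membered ring is fused to a six-membered ring, and the six-membered ring carries a cyclopropyl group. Around the heterocycle, C5 is bonded to N9, N9 to O2, and O2 to C4, with C4 one of the two fusion carbons. C8 is the carboxylate carbon: it is bonded to C5 and carries O7 and O3, and the minus sign is drawn on O3.

Reading the right side: C8 has gone off with O7 and O3 as carbon dioxide, a separate molecule. C5 and N9 stay joined, now as the cyano group on the remaining ring. O2 stays on C4 and now carries the minus sign. The five-membered ring is gone from this side. The cyclopropyl group appears on both sides in the same place.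

As drawn, from left to right, this step is a Kemp decarboxylation, in which a 1,2-benzisoxazole-3-carboxylate loses carbon dioxide as the N-O bond breaks, drawn as one step.

Now the path. What follows is electronic energy at B3LYP-D3(BJ)/ma-def2-SVP (with p functions on hydrogen) in a conductor-like polarizable continuum model of acetonitrile, with each barrier counted from the minimum at the reactant end of the path, wherever nothing else is named; the geometries were optimised in that medium too. Bond orders are Wiberg bond orders in the IAO basis and charges are IAO charges.

The bonds to watch are C8-C5 and N9-O2. In the calculation, at 4% of the stretch of the path in which the bonds change, the electronic energy at B3LYP-D3(BJ)/ma-def2-SVP (with p functions on hydrogen) in a conductor-like polarizable continuum model of acetonitrile is 4.4 kcal/mol above the minimum at the reactant end of the path, with C8-C5 at 1.56 Å (bond order 0.87), N9-O2 at 1.50 Å (0.96).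

Where does the transition state lie? The transition state comes at 57% of the stretch of the path in which the bonds change.

How high is it? The calculation gives a 20.9 kcal/mol barrier in electronic energy above the minimum at the reactant end of the path at B3LYP-D3(BJ)/ma-def2-SVP (with p functions on hydrogen) in a conductor-like polarizable continuum model of acetonitrile. Right beside it stands a 28.5 kcal/mol barrier in electronic energy above the minimum at the reactant end of the path at ωB97M-V/def2-TZVP//B3LYP-D3(BJ)/ma-def2-SVP (with p functions on hydrogen) in a conductor-like polarizable continuum model of acetonitrile.

Look again at C8-C5 and N9-O2. On the computed path, at 57% of the stretch of the path in which the bonds change, the electronic energy at B3LYP-D3(BJ)/ma-def2-SVP (with p functions on hydrogen) in a conductor-like polarizable continuum model of acetonitrile is 20.9 kcal/mol above the minimum at the reactant end of the path, with C8-C5 at 1.81 Å (bond order 0.50), N9-O2 at 2.14 Å (0.35).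

At 57% of that stretch the path is not yet at its end: the energy there lies 43.2 kcal/mol above the minimum at the product end of the path. The step has a reaction energy of -22.3 kcal/mol in electronic energy between the minima at the two ends of the path at B3LYP-D3(BJ)/ma-def2-SVP (with p functions on hydrogen) in a conductor-like polarizable continuum model of acetonitrile.

Do C8-C5 and N9-O2 change together or one after the other? Along the path N9-O2 changes before C8-C5.

At which point of the stretch is each bond half changed? N9-O2 is half changed at 43% of the stretch of the path in which the bonds change, and C8-C5 is half changed at 60% of that stretch.

Which of the two has come further at the transition state? N9-O2 is further along than C8-C5 at the transition state.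

And is the transition state early, central or late? Early or late is judged here by the bond orders: on average the two breaking bonds have come 57% of their way at the transition state (early under 40%, late over 60%), which makes it central; the place on the way, in per cent of the stretch, is a second measure.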